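The forecaster thought first of an alkyl group shifting from oxygen to nitrogen. The structures say as much when set side by side. The reactant is `[H]/[N:4]=[CH:7]/[O:1][CH2:9]CC#N`, and the product is `N#CC[CH2:9][NH:4][CH:7]=[O:1]`. In the reactant C9 is bonded to O1, and N4 is doubly bonded to C7. In the product C9 is bonded to N4, and C7 carries a double bond to O1. Between the two pictures N4-C9 forms and O1-C9 breaks. The four atoms N4, C7, O1 and C9 make up a ring of four at the transition state.

The forecaster pictured C9 with some positive character at the transition state, held between the two heteroatoms. It reasoned that handing a saturated carbon over inside so small a ring should be awkward in shape and poor electronically, so the barrier was expected to be high even with a product thought to be the more stable side. The forecaster judged a primary carbon to be the best case for such a displacement. It argued that the nearby cyano group would pull electrons away from C9 and should push the barrier up somewhat. The forecaster assumed that the lone pair on N4 would point roughly toward C9, so that no extra turning about the imine would be needed.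

On geometry, the forecaster expected C9 to be about equally distant from the two heteroatoms, with both partial bonds stretched beyond their normal lengths. The breaking bond to oxygen was expected to be the slightly shorter one, because the forecaster thought of oxygen as the smaller atom and of the step as releasing energy. The forecaster reasoned that the small ring would force an almost symmetric arrangement, so it guessed a central transition state.

The saddle point and the energies at B97-D3/def2-mSVP are those of the data set of Grambow, Pattanaik and Green: electronic energies with zero-point energy in the gas phase, each side as the set optimised it. The set checked that the motion of the imaginary mode fits the bonds that change and reports no path followed down from the saddle point. Bond orders (Wiberg, IAO basis) and IAO charges are ours, at B3LYP-D3(BJ)/def2-SVP on the set's geometries, as is any energy named at that level.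

A look at the geometry comes next. The calculation gives an O1-C9 distance of 1.44 Å in the reactant, and for the new bond it gives an N4-C9 distance of 1.45 Å in the product. At the saddle point the calculation gives 2.23 Å for N4-C9 and 2.13 Å for O1-C9 at the transition state. The bond orders there are the next thing to read: the calculation gives a bond order of 0.40 for N4-C9 and a bond order of 0.39 for O1-C9. On how much of its change each has made: N4-C9 stands at 39% of its change in bond order, and O1-C9 stands at 59% of its change in bond order. On the pair as a whole: the two forming and breaking bonds have made 49% of their change in bond order on average. The two bonds inside the imidate unit also respond, and the calculation gives a bond order of 1.39 for C7-O1 and a bond order of 1.61 for N4-C7.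

The charge on the migrating carbon was part of the forecaster's reasoning. The calculation gives C9 with a charge of -0.03 e in the reactant and C9 with a charge of -0.05 e at the transition state. For the oxygen it gives O1 with a charge of -0.33 e in the reactant and O1 with a charge of -0.46 e at the transition state.

Now the energies. The calculation gives a 44.7 kcal/mol barrier above the reactant. For the two sides it gives a reaction energy of -16.8 kcal/mol. The way back has a reverse barrier above the product that comes to 61.6 kcal/mol.

That leaves the verdicts, item by item. On the barrier: the blind forecast of 55.0 kcal/mol for the barrier came out 10.3 kcal/mol too high. On the forming bond: the blind forecast of 2.05 Å for N4-C9 at the transition state came out 0.18 Å too short. On the breaking bond: the forecast of 1.95 Å for O1-C9 came out 0.18 Å too short. On the look of the saddle point: the blind forecast that the transition state would be central holds: the saddle point is central.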